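Which bonds have to be made and broken in this step, `C[C:2](=[O:9])[C@@H:1](c1ccncc1)[SiH:4](C)C>>C/[C:2]([O:9][SiH:4](C)C)=[CH:1]/c1ccncc1`, and what is its barrier?

Si4-O9 has to be made and Si4-C1 has to be broken. The step drawn here, read from left to right, is a 1,3-shift of a silyl group from carbon to oxygen. Start with the reactant, which is a ketone. Its carbonyl carbon is C2, joined by a double bond to O9 and by single bonds to a methyl group and to C1. C1 is the neighbouring carbon, and it carries four different groups: C2, one hydrogen, a pyridine ring and Si4. As drawn, C1 is a stereocentre. The pyridine ring has six atoms, one of them nitrogen, and C1 is attached at the ring carbon opposite that nitrogen. Si4 carries one hydrogen and two methyl groups besides its bond to C1.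

Now read along the chain of reacting atoms: Si4, C1, C2, O9. The silicon atom stands at one end and the oxygen atom at the other. Si4-C1 breaks and Si4-O9 forms, which joins the two ends. The two bonds in between change as well: C1-C2 rises to a double bond, and C2-O9 drops to a single bond. The methyl group on C2, the hydrogen and the ring on C1, and the hydrogen and two methyl groups on Si4 keep their bonds throughout.

The product, `C/[C:2](=[CH:1]/c1ccncc1)[O:9][SiH:4](C)C`, has a new double bond between C1 and C2, and O9 now links C2 to Si4. C1 bears the hydrogen and the ring besides that double bond, and it is no longer a stereocentre.

Geometries from B3LYP-D3(BJ)/def2-SVP; on them electronic energies in the gas phase, barriers from the reactant at its lowest located minimum. The barrier of this step: 33.8 kcal/mol at B3LYP-D3(BJ)/def2-SVP; 32.5 kcal/mol at B3LYP-D3(BJ)/def2-TZVP; the move, -1.3 kcal/mol. For that change the class's median is -1.6 kcal/mol over 83 steps computed alike; eight of ten lie between -2.1 kcal/mol and -1.2 kcal/mol; this step lies inside that span. A next step of this class computed alike: its barrier at B3LYP-D3(BJ)/def2-SVP plus the class's median, give or take 0.5 kcal/mol, is what to expect at B3LYP-D3(BJ)/def2-TZVP: it held in eight of ten or more of these steps. This step's own sum, 32.2 kcal/mol, misses its barrier at B3LYP-D3(BJ)/def2-TZVP by 0.3 kcal/mol: within the allowance; without the median added the miss is 1.3 kcal/mol; this step is itself among the 83 steps counted.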